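`[C-:6]#[O+:9].C=[C:5](O)/[CH:2]=N\O`

Let us draw the ring in which everything happens: three atoms, C6, C5 and C2. C6 is the carbon of carbon monoxide, `[C-:6]#[O+:9]`, and it carries O9. C5 and C2 are neighbours in the other partner, `C=[C:5](O)/[CH:2]=N\O`. C5 bears a hydroxyl group and a terminal methylene group; C2 is the carbon of the oxime, doubly bonded to nitrogen. In the product, `C=[C:5](O)[C:6](=[O:9])/[CH:2]=N\O`, C6 stands between them as a ketone carbon.

So we can read the bookkeeping straight off the drawings. C6-C5 forms. C6-C2 forms. C5-C2 breaks. One carbon atom is inserted into a single bond between two carbons, and the three reacting atoms close a triangle on the way.

What do we want to know? Which of the two new bonds to C6 comes along sooner, the one to the oxime carbon or the one to the enol carbon? How does the old bond stand while C6 attaches itself? Where on the path does the transition state lie? And how high is the climb?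

Two conventions go on the board, and then we walk. For the bonds, by bond order is meant the Wiberg bond order in the IAO basis. For the energies, barriers are counted from the complex of the two partners; unless something else is named they are given in electronic energy, in the gas phase, at B3LYP-D3(BJ)/def2-SVP.

We start on the reactant side and look at the two distances from C6, one to each carbon of the old bond, and at the old bond itself. In the calculation, at 24% of the stretch of the path in which the bonds change the electronic energy at B3LYP-D3(BJ)/def2-SVP in the gas phase is 55.0 kcal/mol above the complex of the two partners, with C6-C5 at 2.38 Å (bond order 0.08), C6-C2 at 1.77 Å (0.51), C5-C2 at 1.56 Å (0.91).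

Now we move on along the path and keep our eyes on the same three sides of the triangle, and on what the energy is there. Computed, at 50% of that stretch the energy is 77.3 kcal/mol, with C6-C5 at 2.04 Å (bond order 0.33), C6-C2 at 1.45 Å (1.04), C5-C2 at 1.87 Å (0.43).

Where is the top of the hill relative to this point? For the location, the transition state comes at 48% of the stretch of the path in which the bonds change. By the progress of the bonds, judged by how far the bond changes have come, the transition state is late.

Next comes the question of sequence for the two bonds to C6. Here along the path C6-C5 lags behind C6-C2. And the old bond against the bond to the oxime carbon? For this pair, along the path C5-C2 lags behind C6-C2. Is there a pause anywhere in all this, a separate second act? On that, along the path the bonds change in one stage.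

That leaves the height. The path's own top corresponds to a barrier of 77.8 kcal/mol in electronic energy above the complex of the two partners at B3LYP-D3(BJ)/def2-SVP in the gas phase. A single-point energy on the same geometries yields a barrier of 80.6 kcal/mol in electronic energy above the complex of the two partners at ωB97M-V/def2-TZVP//B3LYP-D3(BJ)/def2-SVP in the gas phase.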